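`[CH2:4]=[N+:6]=[N-:7].C[C:5](C1CC1)=[CH2:2]`

What does swapping the cyclopropyl group on C5 for a nitro group do to this cycloaddition of diazomethane?

Let us start with the drawings. The dipole is diazomethane, `[CH2:4]=[N+:6]=[N-:7]`, with its carbon C4 at one end and its nitrogen N7 at the other. The alkene carries the double bond C5-C2. C2 is a bare methylene end, while C5 bears a methyl group and the group that varies. That gives `[CH2:2]=[C:5](C)C1CC1` in the cyclopropyl member and `[CH2:2]=[C:5](C)[N+](=O)[O-]` in the nitro member. C4-C5 forms and N7-C2 forms, so a five-membered ring closes. The varied group therefore sits directly on an atom that gains a bond.

From the structures alone, a forecaster worked out what this change should do. The forecaster reasoned that diazomethane would act as a nucleophilic dipole. It reasoned that the rate would depend chiefly on how low the alkene's empty orbital would lie. The forecaster expected the nitro group to pull that orbital far down. It expected the nitro oxygens to take up negative character developing at C5. The forecaster thought the cyclopropyl group would be a weak donor and would raise the orbital slightly. That should make the cyclopropyl alkene a mildly mismatched partner for the dipole. The forecaster concluded that the nitro member would have the lower barrier and guessed a figure for the gap.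

What follows is electronic energy at ωB97M-V/def2-TZVP on geometries from B3LYP-D3(BJ)/def2-SVP in the gas phase wherever nothing else is named, with each barrier counted from the separated molecules. The blind forecast that the nitro member would have the lower barrier holds: the barrier in electronic energy above the separated molecules at ωB97M-V/def2-TZVP//B3LYP-D3(BJ)/def2-SVP in the gas phase for the nitro member, 13.1 kcal/mol, is lower than that for the cyclopropyl member, 19.4 kcal/mol. On the size of the gap, the blind forecast of 8.0 kcal/mol for the gap by which the nitro member would lie below the other, both barriers taken in electronic energy above the separated molecules at ωB97M-V/def2-TZVP//B3LYP-D3(BJ)/def2-SVP in the gas phase, came out 1.7 kcal/mol too large, which counts as a hit. The barrier in electronic energy above the separated molecules at ωB97M-V/def2-TZVP//B3LYP-D3(BJ)/def2-SVP in the gas phase of the cyclopropyl member lies 6.3 kcal/mol above that of the nitro member.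

Now let us look at each transition state in turn. By bond order is meant the Wiberg bond order in the IAO basis, at B3LYP-D3(BJ)/def2-SVP. The varied group stands on C5. The bond to ask about next is therefore C4-C5, along with the pair of forming bonds as a whole. The two members are about the same in the C4-C5 distance, the mean share of their change in bond order that the two forming bonds have made and the synchronicity, all at the transition state. Then comes the bond at C2, the methylene end: N7-C2 at the transition state of the cyclopropyl member, 2.28 Å, is longer than that bond at the transition state of the nitro member, 2.17 Å.

Within each member, the two forming bonds can be set against each other: C4-C5 and N7-C2 are about equally far along at the transition state of the cyclopropyl member, and N7-C2 and C4-C5 are about equally far along at the transition state of the nitro member. As for the place of the saddle point on the path, the transition state is early in both members. At the end of the step stands the closed ring, and there the reaction energy in electronic energy between the separate, relaxed molecules of the two sides at ωB97M-V/def2-TZVP//B3LYP-D3(BJ)/def2-SVP in the gas phase for the nitro member, -38.3 kcal/mol, is lower than that for the cyclopropyl member, -36.7 kcal/mol.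

Does the N7-C2 distance at the transition state go along with the barrier?

In this pair the lower barrier in electronic energy above the separated molecules at ωB97M-V/def2-TZVP//B3LYP-D3(BJ)/def2-SVP in the gas phase goes with the shorter N7-C2 distance at the transition state.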